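`Cl[C:7]#[N+:6][O-:3].N#CC/[N:9]=[CH:8]/c1ccccc1`

Both reactions start from the same chlorinated molecule, `Cl[C:7]#[N+:6][O-:3]`, and both join it to a carbon-nitrogen double bond, N9-C8, whose C8 carries a phenyl group. The cyanomethyl reaction, drawn in full, is `Cl[C:7]#[N+:6][O-:3].N#CC/[N:9]=[CH:8]/c1ccccc1>>N#CC[N:9]1[C:7](Cl)=[N:6][O:3][C@H:8]1c1ccccc1`. C7 and O3 are the two ends of the chlorinated molecule, N9 and C8 the two ends of its partner. C7-N9 and O3-C8 are the new bonds, which close a five-membered ring. In that ring N9-C8 drops to a single bond and C7-N6 drops to a double bond.

Only one group differs, the one on N9: cyanomethyl in `N#CC/[N:9]=[CH:8]/c1ccccc1`, trifluoromethyl in `FC(F)(F)/[N:9]=[CH:8]/c1ccccc1`. The varied group stands directly on a reacting atom, one that forms a new bond. What does this change do to the barrier? Does it show at C7-N9, the bond on the substituted atom, or at O3-C8, the bond at the other end of the ring? And where does the charge on the reacting atoms differ?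

For the energies, energies are given in electronic energy at ωB97M-V/def2-TZVP//B3LYP-D3(BJ)/def2-SVP in the gas phase, unless something else is named, and a barrier is counted from the separated molecules. In the calculation, going from the trifluoromethyl member to the cyanomethyl member lowers the barrier in electronic energy above the separated molecules at ωB97M-V/def2-TZVP//B3LYP-D3(BJ)/def2-SVP in the gas phase by 1.2 kcal/mol, from 8.0 kcal/mol to 6.8 kcal/mol.

Turning to the two transition states, by bond order is meant the Wiberg bond order in the IAO basis, by charge the IAO charge, at B3LYP-D3(BJ)/def2-SVP. The transition state is early in both members. Start with the bond on the substituted atom, C7-N9. Here the two members are about the same in the C7-N9 distance and the charge on C7, all at the transition state. Then comes O3-C8, at the other end of the forming ring, where O3-C8 at the transition state of the cyanomethyl member, 2.48 Å, is longer than that bond at the transition state of the trifluoromethyl member, 2.34 Å.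

The charges come next, beginning at N9, the atom that carries the varied group. On this atom, the charge on N9 at the transition state of the trifluoromethyl member, -0.31 e, is more negative than that at the transition state of the cyanomethyl member, -0.24 e. Across the old double bond, on C8, the charge on C8 at the transition state of the cyanomethyl member, 0.04 e, is more negative than that at the transition state of the trifluoromethyl member, 0.07 e. On O3, the oxygen end of the chlorinated molecule, the charge on O3 at the transition state of the cyanomethyl member, -0.37 e, is more negative than that at the transition state of the trifluoromethyl member, -0.33 e.

The step ends in the five-membered ring, and for its formation the reaction energy in electronic energy between the separate, relaxed molecules of the two sides at ωB97M-V/def2-TZVP//B3LYP-D3(BJ)/def2-SVP in the gas phase for the trifluoromethyl member, -46.3 kcal/mol, is higher than that for the cyanomethyl member, -50.7 kcal/mol. For comparison, the barrier in electronic energy above the separated molecules at B3LYP-D3(BJ)/def2-SVP in the gas phase for the trifluoromethyl member, 3.8 kcal/mol, is higher than that for the cyanomethyl member, 1.8 kcal/mol.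

Does the barrier go along with the O3-C8 distance at the transition state?

In this pair the lower barrier in electronic energy above the separated molecules at ωB97M-V/def2-TZVP//B3LYP-D3(BJ)/def2-SVP in the gas phase goes with the longer O3-C8 distance at the transition state.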